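Bonds to make and break, read straight off `Fc1ccc([C:1]#[N+:2][CH2-:4])cc1.C1[CH:6]=[CH:3]1>>Fc1ccc([C:1]2=[N:2][CH2:4][C@H:3]3C[C@@H:6]23)cc1`: C1-C6 forms, C4-C3 forms, and nothing breaks outright. The step drawn here, read from left to right, is a 1,3-dipolar cycloaddition of a nitrile ylide to an alkene.

Now the partners, one at a time. The left-hand molecule is the nitrile ylide, a chain of three heavy atoms: C1, N2, C4. N2 is the middle atom and carries the formal plus charge. C4 is a methylene end and carries the formal minus charge. C1 is triple-bonded to N2 as drawn, and it bears a phenyl ring with a fluorine para to the point of attachment. C4 bears two hydrogens and has N2 as its one heavy neighbour. The other molecule is cyclopropene, a three-membered ring with one double bond. That double bond is C6-C3. C6 and C3 each bear one hydrogen, and each is also joined to the ring's unlabelled methylene carbon, which has no bond on the list of changes.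

So the two ends of the ylide go onto the two ends of the alkene: C1 onto C6, C4 onto C3. C6-C3 drops to a single bond, and C1-N2 drops from a triple to a double bond. C4-N2 is drawn single on both sides of the arrow. The phenyl ring and its fluorine stay as they are from left to right, and every hydrogen stays where it is drawn: two on C4, one each on C3 and C6.

The product is drawn with no formal charges. It has a five-membered ring holding one nitrogen, fused to a three-membered ring. Walk round the five-membered one: C1, N2, C4, C3, C6, back to C1. The three-membered ring is the old cyclopropene ring, with C3 and C6 as the fusion atoms and the unlabelled methylene carbon as its third corner. C3 and C6 are drawn as stereocentres. C1 still bears the fluorophenyl group, and C4 is still a methylene, now sitting between N2 and C3.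

Counted from the complex of the two partners, the energies are electronic, at B3LYP-D3(BJ)/def2-SVP in the gas phase; how far a bond has come is measured by the share made of its change in Wiberg bond order from end to end of the path. 3.0 kcal/mol is the barrier, -95.2 kcal/mol the reaction energy. The saddle point has C1-C6 at 2.51 Å (bond order 0.18) and C4-C3 at 2.61 Å (bond order 0.17). On the mean the two forming bonds have come 16% of their way at the saddle point; the 166 steps of its class computed alike show a median of 23%, eight of ten between 17% and 27%: this step lies at the lower edge of that span, within a point of its end. Up to a reaction energy of -61.9 kcal/mol, their median, these steps make up the more downhill half, with saddle points at a median of 22%; the other half at 24%: in this class the bonds have come less far at the saddle points of the more downhill steps; this step is of the more downhill half. Beside two other classes computed alike, from the most downhill on, each with its median reaction energy and the median of how far the bonds have come at its saddle points: this step's class, 166 steps: -61.9 kcal/mol, 23%; a 1,3-dipolar cycloaddition of an azide to an alkene, 434 steps: -21.0 kcal/mol, 35%; a 1,3-shift of a silyl group from nitrogen to oxygen, 46 steps: +9.2 kcal/mol, 51%. On a next step of this step's class allow for 6 points to either side of the class's median: eight of ten or more of its steps lie within that; less far the more downhill that next step is. For steps of this kind the more reliable ωB97M-V/def2-TZVP puts the reaction energy about 8 kcal/mol lower than B3LYP-D3(BJ)/def2-SVP does, which would make it about -103 kcal/mol for this step. At ωB97M-V/def2-TZVP the median reaction energy for this step's class would be about -70 kcal/mol in place of -61.9 kcal/mol.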